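In `COC(C)(C)C[CH2:9][CH2:5][NH2:7]>>[NH2+:7]=[CH-:5].COC(C)(C)C[CH3:9]`, an amino group sits on C5, which also bears H5 and a second hydrogen, and the neighbouring atom C9 is a methylene carbon. In this step a carbon-hydrogen bond forms, a carbon-carbon bond breaks, a carbon-hydrogen bond breaks and a carbon-nitrogen single bond becomes a double bond; the steps of its class, steps that start from one molecule, taken from two public data sets and computed anew, all share this pattern of bonds between the same elements. Membership goes by the changing bonds and by which of them share an atom, not by what else the molecule bears; the largest member has 10 non-hydrogen atoms. The reactant is a primary amine whose open chain runs from N7 through C5 and C9 to a further methylene carbon. That carbon is bonded to a carbon bearing two methyl groups and a methoxy group. N7 carries two hydrogens, and C9 carries two hydrogens as well. The bond C5-C9 breaks and cuts the chain between these two carbons. C5-H5 breaks, C9-H5 forms, and C5-N7 rises to a double bond. At the saddle point, C5, C9 and H5 form a three-membered ring, and N7 lies outside it. Two molecules result. In the ether, C9 is now the methyl end of an ethyl group, and it bears the former H5. The other product has only C5 and N7 as heavy atoms, joined by the double bond: C5 bears one hydrogen and a formal negative charge, and N7 bears two hydrogens and a formal positive charge. The two barriers are taken from the minimum at the reactant end of the path; one level serves throughout, B3LYP-D3(BJ)/def2-SVP in the gas phase, for geometries and harmonic frequencies too; in this class one molecule passes through the saddle point. At absolute zero the vibrations still hold energy, the zero-point energy; its change up to the saddle point corrects the electronic barrier. A correction of -5.1 kcal/mol leads from this step's barrier of 73.6 kcal/mol in electronic energy to 68.5 kcal/mol with zero-point energy. -5.0 kcal/mol is the median correction over 89 of the class's steps, and -5.6 kcal/mol to -4.2 kcal/mol holds four in five of them; the step told here lies inside that range. To estimate a further step of this class, take 5.0 kcal/mol off its electronic barrier and expect to be within 0.8 kcal/mol, as for at least four in five counted steps. On this step the rule predicts 68.6 kcal/mol, the calculation finds 68.5 kcal/mol, 0.1 kcal/mol away, inside the margin.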